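`Clc1ccc(/[CH:3]=[CH:1]\[O:9][CH2:4][C:5]#[CH:7])cc1`

Notes to self, starting from the drawing. A chlorophenyl group sits on C3, C3 is double-bonded to C1, and C1 carries the ether oxygen O9. On the far side of O9 comes the methylene carbon C4, then the alkyne carbon C5 and its terminal carbon C7. The whole change: `Clc1ccc(/[CH:3]=[CH:1]\[O:9][CH2:4][C:5]#[CH:7])cc1>>Clc1ccc([C@@H:3]([CH:7]=[C:5]=[CH2:4])[CH:1]=[O:9])cc1`.

The step drawn here, read from left to right, is a propargyl Claisen-type [3,3]-sigmatropic rearrangement to an allene.

Reading the two sides against each other, C3-C7 forms and O9-C4 breaks. C1-O9 rises to a double bond and C3-C1 drops to a single bond. C4-C5 rises to a double bond, and the triple bond C5-C7 becomes a double bond. The product has an aldehyde at C1 and an allene across C7, C5 and C4. At the transition state the reacting atoms form a ring of six atoms.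

The forecaster reasoned that the aryl ring could spread developing radical-like or cationic character at C3 and lower the barrier a little. It reasoned that a strong carbonyl forming at the expense of an ether bond and an enol double bond should take the reaction clearly downhill. It expected the allene to temper that gain.

Now the numbers. For all that comes below, barriers are counted from the minimum at the reactant end of the path; unless something else is named they are given in electronic energy, in the gas phase, at ωB97M-V/def2-TZVP//B3LYP-D3(BJ)/def2-SVP. The calculation gives a barrier of 33.5 kcal/mol in electronic energy above the minimum at the reactant end of the path at ωB97M-V/def2-TZVP//B3LYP-D3(BJ)/def2-SVP in the gas phase. The blind forecast of 26.0 kcal/mol for the barrier in electronic energy above the minimum at the reactant end of the path at ωB97M-V/def2-TZVP//B3LYP-D3(BJ)/def2-SVP in the gas phase came out 7.5 kcal/mol too low.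

Next, the kinds of energy, one at a time. With zero-point energy there is a barrier of 31.5 kcal/mol in electronic energy with zero-point energy above the minimum at the reactant end of the path at ωB97M-V/def2-TZVP//B3LYP-D3(BJ)/def2-SVP in the gas phase. Enthalpy brings a barrier of 31.1 kcal/mol in enthalpy above the minimum at the reactant end of the path at ωB97M-V/def2-TZVP//B3LYP-D3(BJ)/def2-SVP in the gas phase. The harmonic treatment yields a barrier of 33.5 kcal/mol in free energy (harmonic, 1 atm) above the minimum at the reactant end of the path at ωB97M-V/def2-TZVP//B3LYP-D3(BJ)/def2-SVP in the gas phase. Handling the low modes after Grimme yields a barrier of 32.5 kcal/mol in free energy (low modes after Grimme, 1 atm) above the minimum at the reactant end of the path at ωB97M-V/def2-TZVP//B3LYP-D3(BJ)/def2-SVP in the gas phase.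

A free energy of dissolved species is quoted for a standard state, which is a fixed molar reference concentration of each species. On that molar footing the harmonic treatment stands at a barrier of 33.5 kcal/mol in free energy (harmonic, 1 M) above the minimum at the reactant end of the path at ωB97M-V/def2-TZVP//B3LYP-D3(BJ)/def2-SVP in the gas phase. The Grimme treatment stands at a barrier of 32.5 kcal/mol in free energy (low modes after Grimme, 1 M) above the minimum at the reactant end of the path at ωB97M-V/def2-TZVP//B3LYP-D3(BJ)/def2-SVP in the gas phase.

Now the same geometries under other levels. On the geometries optimised at B3LYP-D3(BJ)/def2-SVP, the saddle point's and those of the minima on both sides, the barrier in electronic energy above the minimum at the reactant end of the path in the gas phase comes to 27.7 kcal/mol at B3LYP-D3(BJ)/def2-SVP, 25.2 kcal/mol at B3LYP-D3(BJ)/6-31G(d), 33.8 kcal/mol at M06-2X/6-31G(d) and 33.5 kcal/mol at ωB97M-V/def2-TZVP. Two shifts against the geometry's own level come next. Going from B3LYP-D3(BJ)/def2-SVP to B3LYP-D3(BJ)/6-31G(d)//B3LYP-D3(BJ)/def2-SVP, in electronic energy in the gas phase, lowers the barrier, counted from the minimum at the reactant end of the path, by 2.5 kcal/mol. Going from B3LYP-D3(BJ)/def2-SVP to M06-2X/6-31G(d)//B3LYP-D3(BJ)/def2-SVP, in electronic energy in the gas phase, raises the barrier, counted from the minimum at the reactant end of the path, by 6.1 kcal/mol.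

Last, where the step leads. The step ends with a reaction energy in electronic energy between the minima at the two ends of the path at B3LYP-D3(BJ)/def2-SVP in the gas phase that comes to -18.5 kcal/mol. It also ends with a reaction energy in electronic energy between the minima at the two ends of the path at ωB97M-V/def2-TZVP//B3LYP-D3(BJ)/def2-SVP in the gas phase that comes to -18.9 kcal/mol. The blind forecast of -14.0 kcal/mol for the reaction energy in electronic energy between the minima at the two ends of the path at ωB97M-V/def2-TZVP//B3LYP-D3(BJ)/def2-SVP in the gas phase came out 4.9 kcal/mol too high.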